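The bonds to be made and broken can be read off the drawing: `COC(=O)[c:9]1c(=O)o[cH:5][cH:2][cH:3]1.Br[CH:7]=[CH2:6]>>COC(=O)[C@@:9]12C(=O)O[C@@H:5]([CH:2]=[CH:3]1)[C@H:7](Br)[CH2:6]2`. As drawn, from left to right, this step is a Diels-Alder reaction of a 2-pyrone with an alkene. Two carbon-carbon bonds have to be made, C9-C6 and C5-C7, and the drawing shows no atom or group leaving. The left side has two molecules. One is the pyrone, a six-membered ring holding an oxygen and a lactone carbonyl, with a methyl ester on C9. The other is bromoethene, with the bromine on C7 and C6 as its methylene end. The right side has one molecule, a bicyclic lactone in which three two-atom bridges join C9 and C5: the lactone carbonyl carbon with the oxygen, C3 with C2, and C6 with C7. In the pyrone, C9-C3 and C2-C5 are double bonds, and each drops to a single bond. C3-C2 rises to a double bond. The double bond C6-C7 of bromoethene drops to a single bond. C9 carries the ester and the lactone carbonyl, and its new bond goes to the methylene carbon C6, leaving C9 with no hydrogen. C5 carries the ring oxygen and one hydrogen, and its new bond goes to C7, the carbon with the bromine. The product is drawn with a defined configuration at C9, C5 and C7. The class is one in which two molecules become one; a reaction energy here is the product side's energy less the reactant side's, taken between the separate, relaxed molecules of the two sides; a single level serves throughout, B3LYP-D3(BJ)/def2-SVP in the gas phase, for geometries and harmonic frequencies too. In electronic energy the reaction energy is -26.7 kcal/mol, with zero-point energy -22.2 kcal/mol: this step's correction comes to +4.5 kcal/mol. Every vibration keeps some energy even at absolute zero, its zero-point energy; one molecule made from two has more vibrations than the two had together. For the 22,029 computed steps of whatever class in which two molecules become one, the largest with 28 non-hydrogen atoms, the median of the corrections is +4.5 kcal/mol and four in five fall between +3.4 kcal/mol and +5.6 kcal/mol; a step of an unknown class can go by this: add 4.5 kcal/mol to its electronic reaction energy, give or take 1.1 kcal/mol. That margin comes from the classes counted, most of them cycloadditions, and holds less often outside them. +4.5 kcal/mol is the median correction of 317 counted steps of this one class; four in five of them lie from +4.1 kcal/mol to +4.9 kcal/mol; the step told here stands inside that range. The class's rule gives a further step's reaction energy with zero-point energy as its electronic reaction energy plus 4.5 kcal/mol, give or take 0.4 kcal/mol, that range's farthest reach from its median; the two margins come from how far the corrections scatter; the error of the level itself is in neither. On this step the rule by the count of molecules gives -22.2 kcal/mol, which is the computed value to the tenth. With the class's median, -26.7 kcal/mol plus 4.5 kcal/mol, the estimate for this step, -22.2 kcal/mol, meets the computed value to the tenth; here the two rules come equally near.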